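How much does the barrier of this step depend on the level of theory I pick?

Let us begin with the drawing and read it patiently. Here is the step: `CC(C)[S:6][O:1][CH2:3][C:2]#[C:7]c1cccnc1>>CC(C)[S@:6](=[O:1])[C:7](c1cccnc1)=[C:2]=[CH2:3]`. On the left, S6 carries an isopropyl group and is bonded to O1. O1 is bonded to the methylene carbon C3, and C3 is joined to C2. C2 is triple-bonded to C7, and C7 carries a pyridine ring. On the right, S6 still carries its isopropyl group, but it is now bonded to C7 and double-bonded to O1. C7 keeps the pyridine ring, and C2 stands between C7 and the methylene end C3, with a double bond on either side. One bond forms, C7-S6, and one breaks, C3-O1. In the same step, C2-C3 rises to a double bond and O1-S6 rises to a double bond.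

The step drawn here, read from left to right, is a [2,3]-sigmatropic rearrangement of a propargylic sulfenate to an allenyl sulfoxide.

Your question needs a set of structures to stand on. The saddle point and the minima on both sides were optimised at B3LYP-D3(BJ)/def2-SVP in the gas phase. At the saddle point the reacting atoms form a ring of five atoms. Every other level below is a single point on those same structures.

Three things are open. What does going from the geometry's own level to each other level do to the barrier? How high is the barrier at each level? And what becomes of the reaction energy?

Unless something else is named, an energy here is an electronic energy at B3LYP-D3(BJ)/def2-SVP in the gas phase and a barrier is counted from the reactant at its lowest located minimum.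

I take the other levels in the order of their names: B3LYP-D3(BJ)/6-31G(d), then M06-2X/6-311+G(d,p) and M06-2X/def2-TZVP, and ωB97X-D/def2-SVP at the end. For the first of these, set against B3LYP-D3(BJ)/def2-SVP, B3LYP-D3(BJ)/6-31G(d)//B3LYP-D3(BJ)/def2-SVP lowers the barrier, counted from the reactant at its lowest located minimum, by 1.2 kcal/mol; both barriers are in electronic energy in the gas phase. Turning to the second, set against B3LYP-D3(BJ)/def2-SVP, M06-2X/6-311+G(d,p)//B3LYP-D3(BJ)/def2-SVP raises the barrier, counted from the reactant at its lowest located minimum, by 5.4 kcal/mol; both barriers are in electronic energy in the gas phase. For the third, set against B3LYP-D3(BJ)/def2-SVP, M06-2X/def2-TZVP//B3LYP-D3(BJ)/def2-SVP raises the barrier, counted from the reactant at its lowest located minimum, by 3.4 kcal/mol; both barriers are in electronic energy in the gas phase. And for the fourth, set against B3LYP-D3(BJ)/def2-SVP, ωB97X-D/def2-SVP//B3LYP-D3(BJ)/def2-SVP raises the barrier, counted from the reactant at its lowest located minimum, by 6.0 kcal/mol; both barriers are in electronic energy in the gas phase.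

Now the barriers themselves, in the same order, with the geometry's own level at the head. Keeping the structures of the saddle point and of the minima on both sides as B3LYP-D3(BJ)/def2-SVP gave them, the barrier in electronic energy above the reactant at its lowest located minimum in the gas phase is 21.4 kcal/mol at B3LYP-D3(BJ)/def2-SVP, 20.2 kcal/mol at B3LYP-D3(BJ)/6-31G(d), 26.8 kcal/mol at M06-2X/6-311+G(d,p), 24.8 kcal/mol at M06-2X/def2-TZVP and 27.4 kcal/mol at ωB97X-D/def2-SVP.

The reaction energy is a separate question: it sets the two minima against each other and leaves the saddle point aside. The step comes with a reaction energy of 5.9 kcal/mol between the reactant and the product, each at its lowest located minimum, in electronic energy at B3LYP-D3(BJ)/def2-SVP in the gas phase. Beside it stands a reaction energy of 3.8 kcal/mol between the reactant and the product, each at its lowest located minimum, in electronic energy at B3LYP-D3(BJ)/6-31G(d)//B3LYP-D3(BJ)/def2-SVP in the gas phase. Then comes a reaction energy of 8.6 kcal/mol between the reactant and the product, each at its lowest located minimum, in electronic energy at M06-2X/6-311+G(d,p)//B3LYP-D3(BJ)/def2-SVP in the gas phase. The next entry is a reaction energy of 1.0 kcal/mol between the reactant and the product, each at its lowest located minimum, in electronic energy at M06-2X/def2-TZVP//B3LYP-D3(BJ)/def2-SVP in the gas phase. The list closes with a reaction energy of 8.1 kcal/mol between the reactant and the product, each at its lowest located minimum, in electronic energy at ωB97X-D/def2-SVP//B3LYP-D3(BJ)/def2-SVP in the gas phase. Outside that comparison, for steps of this kind the more reliable ωB97M-V/def2-TZVP puts the reaction energy about 3 kcal/mol lower than M06-2X/def2-TZVP does, which would make it about -2 kcal/mol for this step. Whether the step is uphill or downhill therefore depends on the level. ωB97M-V/def2-TZVP also gives this step a barrier of 22.7 kcal/mol. By experiment this kind of rearrangement runs downhill, even where a calculation makes it uphill: in solution, propargylic sulfenates as a rule turn wholly into the allenyl sulfoxides.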